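`FC(F)(C([C:5]([C:6]([N:2]1[CH2:3]CCC[CH2:1]1)=[O:4])(F)F)(F)F)C(C(C(F)(C(F)(F)F)F)(F)F)(F)F`

A: Beside the moving bond, C6 carries O4 and the difluoromethylene C5 of a long fluorinated chain, while N2 sits in a piperidine ring, bonded to C1 and C3.

B: Here is the molecule: `FC(F)(C([C:5]([C:6]([N:2]1[CH2:3]CCC[CH2:1]1)=[O:4])(F)F)(F)F)C(C(C(F)(C(F)(F)F)F)(F)F)(F)F`

A: What turns here, and about which atoms?

B: The motion is a turn about the carbon-nitrogen bond in a tertiary amide.

A: The atoms of that axis are C6 and N2, and the whole ring travels with N2. What happens to the two ring carbons on N2?

B: The side of O4 is held by C1 in the form it leaves and by C3 in the form it reaches. C1 and C3 are alike in the drawing, so any gap between the ends comes from the shape of the rest.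

A: Where do the numbers come from?

B: Both geometries and energies were computed with OrbMol v2 (a neural network potential).

A: What was foretold before any of that ran?

B: The forecaster reasoned that turning the ring out of the carbonyl plane would cost the donation from N2 into C6, and that the electron-withdrawing fluorinated chain would make C6 hungrier and lift the barrier above that of an ordinary alkyl amide. It then judged that the difluoromethylene C5 crowded C3 at the start, and that the saddle would relieve this strain and pull the barrier back down. It added that the gas phase gave the more polar planar form no stabilisation, which kept the barrier moderate. It pictured N2 turning pyramidal at the saddle and thought the better saddle would hold the lone pair away from O4. It treated the two ends as essentially equivalent, the ring being symmetric, with two similar saddles available. It settled on a barrier near that of a simple amide, with electronic gain and steric relief cancelling, and on C6-N2 stretching almost to a single bond.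

A: What did the calculation give?

B: Counting starts at the starting form, with gas-phase electronic energy. The turn takes a climb of 17.6 kcal/mol to the saddle point. The path was followed from a single initial conformer.

A: How did the forecast fare on that climb?

B: On the barrier the forecaster named 16.0 kcal/mol, which is 1.6 kcal/mol too low.

A: Which route was taken?

B: Just one of the two ways over the top was computed.

A: How do the two ends compare?

B: The end minus the start comes to 0.7 kcal/mol, and the two count as level.

A: What stands behind those energies?

B: The potential mimics ωB97M-V in def2-TZVPD.

A: How far do the ring carbons travel?

B: In the form it leaves the torsion O4-C6-N2-C3 is about 170°, at the transition state 69°, in the form it reaches about 0°. The torsion angle O4-C6-N2-C1 runs from about 0° through -60° at the saddle to about -175°.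

A: Where do they sit at the top?

B: At the transition state both groups on N2 lean toward O4, one on each face of the carbonyl plane.

A: Does N2 keep its shape on the way?

B: The total of the bond angles around N2 goes from 359° in the form it leaves to about 340° at the transition state and to 360° in the form it reaches.

A: And the bonds on C6 that stay out of the turn?

B: C6-O4 is 1.21 Å in the form it leaves, 1.20 Å in the transition state and 1.21 Å in the form it reaches. C6-C5 keeps the value 1.56 Å from start to end.

A: What about the axis itself?

B: C6-N2 moves from 1.35 Å in the form it leaves to 1.41 Å in the transition state and to 1.35 Å in the form it reaches. The guess for the axis at the transition state, 1.45 Å, proved 0.04 Å too long.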